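`COC(=O)C[C:9]#[N+:1][S-:3].O=C[CH:2]=[CH2:6]>>COC(=O)C[C:9]1=[N:1][S:3][C@H:2](C=O)[CH2:6]1`

`COC(=O)C[C:9]#[N+:1][S-:3].c1coc([CH:2]=[CH2:6])n1>>COC(=O)C[C:9]1=[N:1][S:3][C@H:2](c2ncco2)[CH2:6]1`

Taken from left to right as drawn, the one reaction is a 1,3-dipolar cycloaddition of a nitrile sulfide to an alkene and so is the other.

Same in the formyl member and the oxazol-2-yl member: the left-hand side holds one nitrile sulfide, a methyl ester whose methylene carbon carries C9, with C9 triple-bonded to N1 and N1 bonded to S3. N1 bears the formal plus charge and S3 the formal minus charge. Its partner on the left-hand side is a terminal alkene, with C6 as the methylene end and C2 as the carbon bearing one hydrogen and the substituent. The right-hand side of each reaction is one uncharged molecule with a five-membered ring of C9, N1, S3, C2 and C6. Two bonds form: C9-C6 and S3-C2. Nothing breaks outright. C6-C2 drops to a single bond, and C9-N1 is drawn triple on the left-hand side and double on the right-hand side.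

The one changed group is the substituent on C2. In the formyl member it is a formyl group, bonded through its carbonyl carbon. In the oxazol-2-yl member it is a five-membered oxazol-2-yl ring, bonded through the ring carbon between the ring oxygen and the ring nitrogen. On the left-hand side the group sits directly on C2, the alkene carbon double-bonded to C6. On the right-hand side it sits on that same atom, now a ring carbon bonded to S3 and C6, so on both sides it stands on an atom whose bonds change.

In the solvent model no structure is relaxed again: reactants and products stand as optimised in the gas phase; neither the kind of energy nor the level changes: each number is an electronic reaction energy at B3LYP-D3(BJ)/def2-SVP; for both members the reaction energy is taken between the separate, relaxed molecules of the two sides, right-hand side less left-hand side; lower means more negative or less positive, and a lower member is named only where the two differ by more than 1.0 kcal/mol.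

In the gas phase the reaction energy of the formyl member is -47.0 kcal/mol and that of the oxazol-2-yl member -45.9 kcal/mol; the two differ by 1.1 kcal/mol, with the formyl member the lower.

For the reaction energy in a conductor-like polarizable continuum model of toluene the calculation returns -44.7 kcal/mol for the formyl member and -43.9 kcal/mol for the oxazol-2-yl member; with a difference of 0.8 kcal/mol no lower member is named.

The difference, the oxazol-2-yl member's reaction energy less the formyl member's, is itself a reaction energy: that of a formal exchange, the oxazol-2-yl member's reaction run forwards and the formyl member's run backwards.

On going from the gas phase to the conductor-like model of toluene the reaction energy of the formyl member shifts by +2.3 kcal/mol, the one of the oxazol-2-yl member by +2.0 kcal/mol; the difference was +1.1 kcal/mol and becomes +0.8 kcal/mol: a change of 0.3 kcal/mol.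

From 621 reactions of this class 1,131 pairs were formed and counted: by size, reaction energies shift by 1.4 kcal/mol in the median and differences change by 0.4 kcal/mol; eight in ten differences change by no more than 0.8 kcal/mol; of 879 pairs with a lower member in the gas phase, that member is still the lower in the conductor-like model of toluene in 854, the other one in 1, and the call is too close in 24; this pair was itself counted.

Given a further pair from this class, take the difference in the conductor-like model of toluene to be its value in the gas phase: within 0.8 kcal/mol of that value eight times out of ten; of the 879 ranked pairs the ranking survives in 854; for a single reaction energy the median shift is 1.4 kcal/mol, two times the difference's 0.4 kcal/mol or more; agreement between the two settings is counted; the accuracy of the continuum model is a separate matter.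

Held against that rule, this pair's difference changes by 0.3 kcal/mol, within the rule's 0.8 kcal/mol; and a ranking is possible in the gas phase (the formyl member lower) but not in the conductor-like model of toluene.

How often such an estimate holds was counted on some computed cases of the class; for further cases it may hold less often.

With the geometries unchanged, a better level, ωB97M-V/def2-TZVP, gives gas-phase reaction energies of -54.3 kcal/mol for the formyl member and -53.6 kcal/mol for the oxazol-2-yl member.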